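`COc1ccc([C:8]2=[CH:5][O:7][C:9]2(C)C)cc1>>COc1ccc([C:8]([CH:5]=[O:7])=[C:9](C)C)cc1`
`COC(=O)c1ccc([C:8]2=[CH:5][O:7][C:9]2(C)C)cc1>>COC(=O)c1ccc([C:8]([CH:5]=[O:7])=[C:9](C)C)cc1`

Each of the two reactions drawn here, read from left to right, is a four-electron ring opening of a 2H-oxete.

The single change between the two structures is one group on a benzene ring: the 4-methoxyphenyl member carries a methoxy group there, and the 4-(methoxycarbonyl)phenyl member carries an ester group bound through its carbonyl carbon. Everything else in the two drawings is identical. Each reactant holds a four-membered ring of three carbons and one oxygen, with one carbon-carbon double bond in it. Around this ring, C8 is double-bonded to C5, C5 carries one hydrogen and is bonded to O7, O7 is bonded to C9, and C9 is bonded back to C8. C9 bears two methyl groups, and C8 bears the benzene ring. In both reactions O7-C9 breaks, and no bond forms between atoms that were apart. C5-C8 drops to a single bond, O7-C5 rises to a double bond, and C8-C9 rises to a double bond. The benzene ring is bonded directly to C8, an atom that stays bonded to both C5 and C9 while the order of each of those bonds changes. The varied group stands further off, on the ring carbon para to that point of attachment. Each product is an open-chain aldehyde: C5 is the aldehyde carbon, with O7 as its oxygen, and it is bonded to C8, which carries the benzene ring and is double-bonded to C9, the carbon with the two methyl groups.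

Which barrier is the lower is said only for gaps over 1.0 kcal/mol; all barriers here are electronic energies from one level, B3LYP-D3(BJ)/def2-SVP; each structure is the one optimised in the gas phase, with the solvent model added by a single-point calculation; for either member a barrier is the height above the reactant at its lowest located minimum.

In the gas phase, the 4-methoxyphenyl member has a barrier of 24.9 kcal/mol and the 4-(methoxycarbonyl)phenyl member one of 24.0 kcal/mol, a gap of 0.9 kcal/mol: too close to call.

In a conductor-like polarizable continuum model of toluene the barrier is 23.9 kcal/mol for the 4-methoxyphenyl member and 22.8 kcal/mol for the 4-(methoxycarbonyl)phenyl member; the gap is 1.1 kcal/mol, and the lower barrier is the 4-(methoxycarbonyl)phenyl member's.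

The barriers move by -1.0 kcal/mol for the 4-methoxyphenyl member and by -1.2 kcal/mol for the 4-(methoxycarbonyl)phenyl member between the gas phase and the conductor-like model of toluene; the gap, the 4-(methoxycarbonyl)phenyl member's barrier less the 4-methoxyphenyl member's, goes from -0.9 kcal/mol to -1.1 kcal/mol: a move of 0.2 kcal/mol.

For the 368 pairs counted in this class, which 264 reactions make up, a gap moves by 0.2 kcal/mol in the median where a barrier moves by 1.0 kcal/mol (sizes alone), and by 0.5 kcal/mol or less in eight pairs of ten; where the gap is called in the gas phase, in 296 pairs, the order holds in the conductor-like model of toluene in 289, turns in none and is too close to call in 7; this pair is one of those counted.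

Should a further pair of this class come up, the estimate of the gap in the conductor-like model of toluene is the gap in the gas phase, to within 0.5 kcal/mol in eight cases of ten; the barriers themselves move at least twice as far: 1.0 kcal/mol in the median against 0.2 kcal/mol; the 0.5 kcal/mol comes from the spread of the gaps' moves and says nothing of the error of the continuum model.

The gap of this pair moves by 0.2 kcal/mol, which lies within the 0.5 kcal/mol that covers eight cases of ten; and an order that cannot be called in the gas phase is called in the conductor-like model of toluene: the lower barrier is the 4-(methoxycarbonyl)phenyl member's.

How often such an estimate holds was counted on some computed cases of the class; for further cases it may hold less often.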